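At the reactant end of the path every bond stands as drawn in `O=[C:7]1[CH2:6][C@H:1](c2ccoc2)[O:9]1`, a single molecule with a four-membered ring of three carbons and one oxygen. Written with labels on the reacting atoms, the step runs `O=[C:7]1[CH2:6][C@H:1](c2ccoc2)[O:9]1>>O=[C:7]=[CH2:6].c1cc([CH:1]=[O:9])co1`. The step drawn here, read from left to right, is a [2+2] cycloreversion of a beta-lactone to a ketene and a carbonyl compound.

The ring of the reactant is closed by four bonds: C7 is joined to C6, C6 to C1, C1 to O9, and O9 back to C7. C7 is the carbonyl carbon of the lactone; it carries an exocyclic oxygen by a double bond and has C6 and O9 as its ring neighbours. C6 is a methylene carbon with two hydrogens and no other group. C1 carries one hydrogen and a furan ring, and it is the stereocentre of the molecule. The furan ring is joined to C1 through a ring carbon separated from the furan oxygen by one further ring carbon. O9 is the ring oxygen, bonded to C1 and C7, and it carries no other group.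

All four bonds of the lactone ring take part in the change. C6-C1 breaks, and O9-C7 breaks; these two bonds share no atom. C6-C7 rises to a double bond, and C1-O9 rises to a double bond. One molecule thus becomes two. One fragment holds C7, C6 and the exocyclic oxygen, and it is the ketene `O=[C:7]=[CH2:6]`, in which C7 has double bonds to its oxygen and to C6, while C6 keeps its two hydrogens. The other fragment holds C1, O9 and the furan ring, and it is the aldehyde `c1cc([CH:1]=[O:9])co1`, in which C1 keeps its hydrogen and its furan ring and is doubly bonded to O9. C1 carries no stereo mark in the aldehyde. The furan ring stands unchanged on both sides of the arrow, attached to C1 through the same ring carbon.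

How far a bond has come means the share that it has made of its change in Wiberg bond order between the path's two ends; energies are electronic, at B3LYP-D3(BJ)/def2-SVP, in the gas phase, counted from the minimum at the reactant end of the path. 45.7 kcal/mol is the barrier, +20.9 kcal/mol the reaction energy. The saddle point has C6-C1 at 2.42 Å (bond order 0.32) and O9-C7 at 1.58 Å (bond order 0.64). The 143 steps of its class, computed alike, have a median of 62% for how far the two breaking bonds have come at the saddle point, and eight of ten lie between 55% and 68%; here it is 54% on the mean: this step lies at the lower edge of that span. Up to a reaction energy of +25.4 kcal/mol, their median, these steps make up the less uphill half, with saddle points at a median of 57%; the other half at 65%: in this class the bonds have come less far at the saddle points of the less uphill steps; this step is of the less uphill half. Beside two other classes computed alike, from the most downhill on, each with its median reaction energy and the median of how far the bonds have come at its saddle points: 223 steps of the kind a 1,3-dipolar cycloaddition of a nitrone to an alkyne: -43.3 kcal/mol, 31%; 120 steps of the kind a propargyl Claisen-type [3,3]-sigmatropic rearrangement to an allene: -24.9 kcal/mol, 38%; this step's own class, 143 steps: +25.4 kcal/mol, 62%. On the same geometries the more reliable ωB97M-V/def2-TZVP gives this step a barrier of 52.8 kcal/mol.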